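In the reactant `O=[N+]([O-])[c:2]1cc[c:7]([O:1][CH2:8][CH:6]=[CH2:11])[cH:3][cH:4]1` an allyl group hangs on the ether oxygen O1, which is bonded to ring carbon C7 of a benzene ring. The nitro group sits on C2, across the ring from C7. Next to C7 lies C3, a ring carbon that bears one hydrogen, and C4 joins C3 to C2. The allyl chain runs from the methylene carbon C8 on O1 through C6 to the terminal methylene carbon C11.

The product `O=[N+]([O-])[C:2]1=[CH:4][C@@H:3]([CH2:11][CH:6]=[CH2:8])[C:7](=[O:1])C=C1` shows what has to happen. C3-C11 forms, and O1-C8 breaks. C7-O1 rises to a double bond, giving a ketone, and C8-C6 rises to a double bond while C6-C11 drops to a single bond, so the allyl group arrives turned end for end. C3 becomes a stereocentre with four single bonds, and the ring of the product is drawn as a cyclohexadienone with the nitro group still on C2.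

At the saddle point the six atoms O1, C8, C6, C11, C3 and C7 form a ring, which the optimised structure has in a boat shape. The bond C4-C2 also changes and lies outside that ring.

How high is the barrier of this step, what does the reaction energy come to, and how does each number differ when other levels are applied to the optimised saddle point and minima? As a convention for what comes next, barriers are counted from the reactant at its lowest located minimum; unless something else is named they are given in electronic energy, in the gas phase, at B3LYP-D3(BJ)/def2-SVP.

The geometry's own level yields a barrier in electronic energy above the reactant at its lowest located minimum at B3LYP-D3(BJ)/def2-SVP in the gas phase that comes to 38.7 kcal/mol. Across the step it yields a reaction energy of 13.6 kcal/mol in electronic energy between the separate, relaxed molecules of the two sides at B3LYP-D3(BJ)/def2-SVP in the gas phase.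

The second level keeps the name of the method and changes the basis set. Here the single points return a barrier in electronic energy above the reactant at its lowest located minimum at B3LYP-D3(BJ)/def2-TZVP//B3LYP-D3(BJ)/def2-SVP in the gas phase that comes to 36.5 kcal/mol. Against the geometry's own level, in electronic energy in the gas phase, the change from B3LYP-D3(BJ)/def2-SVP to B3LYP-D3(BJ)/def2-TZVP//B3LYP-D3(BJ)/def2-SVP lowers the barrier, counted from the reactant at its lowest located minimum, by 2.2 kcal/mol. For the two sides one finds a reaction energy of 13.0 kcal/mol in electronic energy between the separate, relaxed molecules of the two sides at B3LYP-D3(BJ)/def2-TZVP//B3LYP-D3(BJ)/def2-SVP in the gas phase.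

The next level in the series has a barrier in electronic energy above the reactant at its lowest located minimum at M06-2X/def2-TZVP//B3LYP-D3(BJ)/def2-SVP in the gas phase that comes to 47.3 kcal/mol. As for its shift, in electronic energy in the gas phase, the change from B3LYP-D3(BJ)/def2-SVP to M06-2X/def2-TZVP//B3LYP-D3(BJ)/def2-SVP raises the barrier, counted from the reactant at its lowest located minimum, by 8.5 kcal/mol. It is accompanied by a reaction energy of 15.6 kcal/mol in electronic energy between the separate, relaxed molecules of the two sides at M06-2X/def2-TZVP//B3LYP-D3(BJ)/def2-SVP in the gas phase.

Two further levels remain. One of them delivers a barrier in electronic energy above the reactant at its lowest located minimum at ωB97X-D/def2-TZVP//B3LYP-D3(BJ)/def2-SVP in the gas phase that comes to 45.1 kcal/mol, and in electronic energy in the gas phase, the change from B3LYP-D3(BJ)/def2-SVP to ωB97X-D/def2-TZVP//B3LYP-D3(BJ)/def2-SVP raises the barrier, counted from the reactant at its lowest located minimum, by 6.4 kcal/mol. With it comes a reaction energy of 11.7 kcal/mol in electronic energy between the separate, relaxed molecules of the two sides at ωB97X-D/def2-TZVP//B3LYP-D3(BJ)/def2-SVP in the gas phase.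

The other produces a barrier in electronic energy above the reactant at its lowest located minimum at ωB97M-V/def2-TZVP//B3LYP-D3(BJ)/def2-SVP in the gas phase that comes to 45.6 kcal/mol. Its reaction side is a reaction energy of 12.0 kcal/mol in electronic energy between the separate, relaxed molecules of the two sides at ωB97M-V/def2-TZVP//B3LYP-D3(BJ)/def2-SVP in the gas phase. For the barrier, in electronic energy in the gas phase, the change from B3LYP-D3(BJ)/def2-SVP to ωB97M-V/def2-TZVP//B3LYP-D3(BJ)/def2-SVP raises the barrier, counted from the reactant at its lowest located minimum, by 6.9 kcal/mol.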